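The ethoxy member: `[Cl:2][C:9][Cl:3].CCOC[C:1]#[CH:7]>>CCOC[C:1]1=[CH:7][C:9]1([Cl:2])[Cl:3]`. The difluoromethyl member: `[Cl:2][C:9][Cl:3].FC(F)C[C:1]#[CH:7]>>FC(F)C[C:1]1=[CH:7][C:9]1([Cl:2])[Cl:3]`. One class holds both reactions shown: taken from left to right as drawn, either one is an addition of a singlet carbene to an alkyne (a cyclopropene forms).

Both reactions hold the same carbene on the left-hand side: C9, bearing Cl2 and Cl3, stands there as a separate molecule. Beside it stands a terminal alkyne, with a hydrogen on C7 and a methylene carbon on C1. The right-hand side of each reaction is one molecule with a three-membered ring. Its new bonds are C9-C7 and C9-C1, which join the carbene carbon to both alkyne carbons. C7-C1 is a triple bond on the left-hand side and a double bond on the right-hand side. The ethoxy member has the ethoxy group on the methylene carbon, joined through its oxygen; the difluoromethyl member has the difluoromethyl group there, joined through its carbon. On both sides of each reaction, this group stands on the methylene carbon, next to C1 and separated from it by that one atom.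

Right-hand side less left-hand side, taken between the separate, relaxed molecules of the two sides: that is either member's reaction energy; the level B3LYP-D3(BJ)/def2-SVP and the gas phase are common to the four reaction energies; which member has the lower, that is the more negative, reaction energy is said only for differences above 1.0 kcal/mol; neither kind of energy has structures of its own: structures and harmonic frequencies are those of B3LYP-D3(BJ)/def2-SVP; the conditions behind a free energy are an ideal gas at 1 atm for each molecule, and 298.15 K; both reactions join two molecules into one; the entropy lost with the free motion of two molecules enters only the free energy, with a plus sign. In electronic energy the reaction energy of the ethoxy member is -73.2 kcal/mol and that of the difluoromethyl member -71.7 kcal/mol; the difference comes to 1.5 kcal/mol, and the lower value belongs to the ethoxy member. The reaction energies in free energy are -57.3 kcal/mol (the ethoxy member) and -56.3 kcal/mol (the difluoromethyl member): a difference of 1.0 kcal/mol, too close to call. The difference, the difluoromethyl member's reaction energy less the ethoxy member's, is what a formal exchange would cost or give: the difluoromethyl member's reaction forwards together with the ethoxy member's backwards. The ethoxy member's reaction energy shifts by +15.9 kcal/mol between electronic energy and free energy; the difluoromethyl member's shifts by +15.4 kcal/mol; the difference was +1.5 kcal/mol and becomes +1.0 kcal/mol: a change of 0.5 kcal/mol. In this class, where 249 pairs of 147 reactions are counted, by size, reaction energies shift by 15.8 kcal/mol in the median and differences change by 0.4 kcal/mol; eight in ten differences change by no more than 0.8 kcal/mol; a lower member is named in electronic energy in 101 pairs; in free energy that member stays lower in 63, gives way in none, and the call is too close in 38; this pair was itself counted for the class. In the case of one more pair from this class, the difference in free energy can be put equal to the one in electronic energy, a rule that is off by 0.8 kcal/mol or less eight times out of ten; the lower member stays the lower in 63 of 101 pairs that can be ranked; for a single reaction energy the median shift is 15.8 kcal/mol: at least twice a difference's 0.4 kcal/mol; whether the harmonic treatment is right in itself, these counts do not say. In this pair the difference changes by 0.5 kcal/mol, within the rule's 0.8 kcal/mol; the ethoxy member lies lower in electronic energy, while in free energy no lower member can be named.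

How often such an estimate holds was counted on some computed cases of the class; for further cases it may hold less often.

B3LYP-D3(BJ)/def2-SVP puts the electronic reaction energies too low: on the same geometries ωB97M-V/def2-TZVP gives -67.2 kcal/mol for the ethoxy member and -66.3 kcal/mol for the difluoromethyl member.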